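`Fc1c(F)c(F)c([N:3]=[N+:2]=[N-:8])c(F)c1F.C/[CH:9]=[CH:1]/C=O>>C[C@@H:9]1[N:8]=[N:2][N:3](c2c(F)c(F)c(F)c(F)c2F)[C@H:1]1C=O`

`CC(C)[N:3]=[N+:2]=[N-:8].C/[CH:9]=[CH:1]/C=O>>CC(C)[N:3]1[N:2]=[N:8][C@@H:9](C)[C@@H:1]1C=O`

Each of the two reactions drawn here, read from left to right, is a 1,3-dipolar cycloaddition of an azide to an alkene.

One group is changed between the two structures, and it is the group on N3 of the azide: the pentafluorophenyl member has a pentafluorophenyl ring there, and the isopropyl member has an isopropyl group. In the pentafluorophenyl member, N3 is bonded to a ring carbon, and each of the other five ring carbons bears a fluorine atom. In the isopropyl member, N3 is bonded to the central carbon of the group, which bears two methyl groups. The rest of the azide is the same in both: a chain of three nitrogen atoms, N3, N2 and N8, with a formal positive charge on N2 and a formal negative charge on N8. The second molecule is also the same in both, a four-carbon aldehyde with a trans double bond between C1 and C9. C1 bears the aldehyde group and C9 bears a methyl group.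

In each member, two bonds form: N3-C1 and N8-C9. None of the drawn bonds breaks. C1-C9 drops to a single bond, and N3-N2 drops to a single bond. The changed group therefore sits directly on N3, an atom that gains a bond. Each product is a five-membered ring of N3, N2, N8, C9 and C1, with a double bond between N2 and N8. The changed group stays on N3, the aldehyde group on C1 and the methyl group on C9.

No structure is optimised anew for either level: the geometries are those of B3LYP-D3(BJ)/def2-SVP; no lower barrier is named where the two lie within 1.0 kcal/mol; the two barriers have the same kind of zero: the separated molecules; the numbers compared are electronic energies in the gas phase.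

At B3LYP/def2-SVP the barrier is 20.5 kcal/mol for the pentafluorophenyl member and 20.9 kcal/mol for the isopropyl member: the two lie 0.4 kcal/mol apart, too close to call.

The barriers at B3LYP-D3(BJ)/def2-SVP are 11.6 kcal/mol for the pentafluorophenyl member and 12.8 kcal/mol for the isopropyl member; the gap is 1.2 kcal/mol, and the lower barrier is the pentafluorophenyl member's.

Between B3LYP/def2-SVP and B3LYP-D3(BJ)/def2-SVP the two barriers move by -8.9 kcal/mol (the pentafluorophenyl member) and -8.1 kcal/mol (the isopropyl member); taken as the isopropyl member's barrier less the pentafluorophenyl member's, the gap is +0.4 kcal/mol at B3LYP/def2-SVP and +1.2 kcal/mol at B3LYP-D3(BJ)/def2-SVP, a move of 0.8 kcal/mol.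

Among 837 counted pairs that 758 reactions of the class form, the same change of level moves a barrier by 7.5 kcal/mol in the median and a pair's gap by 0.6 kcal/mol, sizes without sign; eight of ten gaps move by 1.3 kcal/mol or less; the order that is called at B3LYP/def2-SVP, in 458 pairs, stands at B3LYP-D3(BJ)/def2-SVP in 372, is turned round in 2 and is too close to call in 84; the class's count takes in this pair too.

For a further pair of this class, take the gap at B3LYP/def2-SVP as the estimate of the gap at B3LYP-D3(BJ)/def2-SVP, usually to within 1.3 kcal/mol; a single barrier is another matter: its median move, 7.5 kcal/mol, is at least twice the gap's, 0.6 kcal/mol; the 1.3 kcal/mol comes from the spread of the gaps' moves and says nothing of the error of either level.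

Worked on this pair: a move of 0.8 kcal/mol, within the allowance of 1.3 kcal/mol; the order of the two is too close to call at B3LYP/def2-SVP and called at B3LYP-D3(BJ)/def2-SVP, with the pentafluorophenyl member the lower.

How often such an estimate holds was counted on some computed cases of the class; for further cases it may hold less often.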